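`N[C:4]1=[CH:1][C:5](=O)[CH2:2]1`

Read off the drawing, an amino group sits on C4 and a carbonyl oxygen on C5 in the step `N[C:4]1=[CH:1][C:5](=O)[CH2:2]1>>N[C:4]([CH:1]=[C:5]=O)=[CH2:2]`. Steps of two public data sets, computed anew, with the same pattern of forming, breaking and order-changing bonds between the same elements make up its class.

What is the reactant? It is a cyclobutenone, with four carbon atoms in its ring, in the sequence C4, C1, C5, C2. C4 bears the amino group, whose nitrogen carries two hydrogens, and is joined to C1 by a double bond. C1 bears one hydrogen and is joined to C5, the carbonyl carbon, by a single bond. C2 is a methylene group and links C5 to C4 by single bonds. C1 therefore stands between the carbon with the amino group and the carbon with the oxygen. The ring bears no other group.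

Which bond is lost? C2-C5 breaks, the single bond between the methylene carbon and the carbonyl carbon. The ring opens at that point, and no new bond forms between atoms that were apart in the reactant.

What is new in the product? It is a vinylketene, an open chain. C2-C4 rises to a double bond, and C2 is now a terminal methylene group. C5-C1 rises to a double bond, and C5 now bears only C1 and the oxygen, as the central carbon of the ketene group. C4-C1 drops to a single bond, and C4 still bears the amino group.

What shape do the reacting atoms take on the way? At the saddle point C1, C2, C4 and C5 form a ring of four atoms.

Counted from the minimum at the reactant end of the path: electronic energies, gas phase, geometries from B3LYP-D3(BJ)/def2-SVP throughout. From M06-2X/def2-TZVP to ωB97M-V/def2-TZVP this step's barrier goes from 25.4 kcal/mol to 25.6 kcal/mol: by +0.2 kcal/mol. Its class, 40 steps computed alike, has a median of +0.7 kcal/mol for that change, with eight of ten from 0.0 kcal/mol to +1.0 kcal/mol: this step lies inside that span. For a next step of this class computed alike: add the class's median to the barrier at M06-2X/def2-TZVP and allow for 0.7 kcal/mol: in eight of ten or more of these steps the sum lay that near the barrier at ωB97M-V/def2-TZVP. For this step too the sum came within the allowance: 26.1 kcal/mol, 0.5 kcal/mol from its barrier at ωB97M-V/def2-TZVP; without the median added the miss is 0.2 kcal/mol; this step is itself among the 40 steps counted.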